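For the step `Clc1ccccc1[C:7]#[N+:10][CH-:3][C:6]1=[C:5]([CH3:4])CCC1>>Clc1ccccc1/[CH:7]=[N:10]/[CH:3]=[C:6]1/CCC[C:5]1=[CH2:4]`, how high is the barrier at each of three levels of theory, and what reaction energy goes with it?

The bond H4-C4 has to break and the bond H4-C7 has to form. H4 starts on C4, the methyl carbon attached to C5 of the five-membered carbon ring, and it ends on C7, the carbon that carries the chlorophenyl group. The chain from C4 to C7 runs through C5, C6, C3 and N10. In the same step C4-C5 rises to a double bond, C6-C3 rises to a double bond, C5-C6 drops to a single bond and C7-N10 drops from a triple to a double bond. The reactant is drawn with a formal negative charge on C3 and a formal positive charge on N10, and the product is drawn with no formal charges.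

The step drawn here, read from left to right, is a [1,6] shift of hydrogen from a methyl group, cis to the dipole on the far carbon of the vinyl group, to the nitrile carbon of a C-vinyl nitrile ylide, giving a 2-azatriene.

The saddle point and the minima on both sides were optimised at B3LYP-D3(BJ)/def2-SVP, and each other level is a single point on these structures. How high is the barrier at the level of the geometries? What does each single point give, and how far does its barrier differ from that first value?

Unless something else is named, barriers are counted from the reactant at its lowest located minimum and given in electronic energy, in the gas phase, at B3LYP-D3(BJ)/def2-SVP. For this step the calculation finds a 14.4 kcal/mol barrier above the reactant at its lowest located minimum, in electronic energy at B3LYP-D3(BJ)/def2-SVP in the gas phase. From reactant to product it gives a -22.3 kcal/mol reaction energy between the reactant and the product, each at its lowest located minimum, in electronic energy at B3LYP-D3(BJ)/def2-SVP in the gas phase.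

Next comes PBE0-D3(BJ)/def2-SVP, taken as a single point. The step now has a 13.2 kcal/mol barrier above the reactant at its lowest located minimum, in electronic energy at PBE0-D3(BJ)/def2-SVP//B3LYP-D3(BJ)/def2-SVP in the gas phase. Its two ends are separated by a -21.8 kcal/mol reaction energy between the reactant and the product, each at its lowest located minimum, in electronic energy at PBE0-D3(BJ)/def2-SVP//B3LYP-D3(BJ)/def2-SVP in the gas phase. Going from B3LYP-D3(BJ)/def2-SVP to PBE0-D3(BJ)/def2-SVP//B3LYP-D3(BJ)/def2-SVP, in electronic energy in the gas phase, lowers the barrier, counted from the reactant at its lowest located minimum, by 1.2 kcal/mol.

Then comes ωB97M-V/def2-TZVP, again a single point, and with another functional and another basis set. Here the calculation yields a 16.8 kcal/mol barrier above the reactant at its lowest located minimum, in electronic energy at ωB97M-V/def2-TZVP//B3LYP-D3(BJ)/def2-SVP in the gas phase. For the two ends of the step there is a -26.0 kcal/mol reaction energy between the reactant and the product, each at its lowest located minimum, in electronic energy at ωB97M-V/def2-TZVP//B3LYP-D3(BJ)/def2-SVP in the gas phase. Going from B3LYP-D3(BJ)/def2-SVP to ωB97M-V/def2-TZVP//B3LYP-D3(BJ)/def2-SVP, in electronic energy in the gas phase, raises the barrier, counted from the reactant at its lowest located minimum, by 2.4 kcal/mol.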